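Question: `C[C:5](C)=[S+:8][O-:2]` can add across the triple bond of `C[C:3]#[C:1]COC` in two orientations; how high is the barrier of each, and does the calculation separate them?

The ring in which the bonds change has five atoms at the transition state of either orientation. Three of them, C5, S8 and O2, come from `C[C:5](C)=[S+:8][O-:2]`, where C5 carries two methyl groups, sulfur bears the formal positive charge and oxygen the formal negative charge. The other two, C1 and C3, are the alkyne carbons of `COC[C:1]#[C:3]C`: C1 carries the methoxymethyl group and C3 carries a methyl group. The chain C5, S8, O2 has two ends, C5 and O2, and the alkyne has two carbons to offer. The fork lies in which end meets which carbon.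

Path 1 is drawn as `C[C:5](C)=[S+:8][O-:2].COC[C:1]#[C:3]C>>COC[C:1]1=[C:3](C)[C:5](C)(C)[S:8][O:2]1`. C5-C3 forms and O2-C1 forms. O2 is then bonded to the carbon that carries the methoxymethyl group, in the product `COCC1=C(C)C(C)(C)SO1`. Path 2 is drawn as `C[C:5](C)=[S+:8][O-:2].COC[C:1]#[C:3]C>>COC[C:1]1=[C:3](C)[O:2][S:8][C:5]1(C)C`. Here C5-C1 forms and O2-C3 forms. O2 is then bonded to the carbon that carries the methyl group, in the product `COC[C:1]1=[C:3](C)[O:2][S:8][C:5]1(C)C`. In each product C1, C3, C5, S8 and O2 make a five-membered ring. On both paths C5-S8 drops to a single bond and C1-C3 drops to a double bond.

The open questions are these. How far have the new bonds come at each transition state? How high is each barrier? What sets the two transition states apart?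

Take the bonds. For this, by bond order is meant the Wiberg bond order in the IAO basis, at B3LYP-D3(BJ)/def2-SVP. On path 1, C5-C3 has covered 34% of the way to its product bond order at the transition state of path 1, and O2-C1 has covered 28% of the way to its product bond order. Turning to path 2, C5-C1 has covered 34% of the way to its product bond order at the transition state of path 2, and O2-C3 has covered 27% of the way to its product bond order. Along the way from the reactants to the products, the transition state is early in both paths.

Now the heights of the two saddle points. Here the level is ωB97M-V/def2-TZVP//B3LYP-D3(BJ)/def2-SVP in the gas phase, energies are told in electronic energy and a barrier is measured from the separated molecules, save where something else is named. In the calculation, the barrier in electronic energy above the separated molecules at ωB97M-V/def2-TZVP//B3LYP-D3(BJ)/def2-SVP in the gas phase on path 2, 23.4 kcal/mol, and that on path 1, 24.1 kcal/mol, are about the same. Set side by side, the barrier in electronic energy above the separated molecules at ωB97M-V/def2-TZVP//B3LYP-D3(BJ)/def2-SVP in the gas phase of path 1 and that of path 2 lie 0.7 kcal/mol apart, which counts as about the same.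

Does this gap name one of the two paths? Path 2 and path 1 lie too close to name a winner.

What sets the transition states apart? Turning to the new bonds once more, the two paths are about the same in the mean share of their change in bond order that the two forming bonds have made and the synchronicity, all at the transition state.

The two products remain to be compared. They differ in which ring carbon is joined to O2. The reaction energy in electronic energy between the separate, relaxed molecules of the two sides at ωB97M-V/def2-TZVP//B3LYP-D3(BJ)/def2-SVP in the gas phase on path 2, -49.6 kcal/mol, is lower than that on path 1, -46.6 kcal/mol.

The geometries come from a second level, and there the barrier in electronic energy above the separated molecules at B3LYP-D3(BJ)/def2-SVP in the gas phase on path 2, 13.9 kcal/mol, and that on path 1, 14.2 kcal/mol, are about the same.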